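What can be said about this barrier before anything is computed for this molecule? Note to self: start from the drawings and see how much they give away.

The reactant is `C=C1[C-:3](O)[C:7](=[CH2:1])[NH+:5]1C`, the product `C=C([C:3](O)=[C:7]=[CH2:1])[NH:5]C`. The reactant is a ring of four atoms: the nitrogen N5, the carbon C7, the carbon C3, and one further carbon that bears a methylene group outside the ring. N5 is drawn with a positive formal charge and carries a hydrogen and a methyl group. C3 is drawn with a negative formal charge and carries the hydroxyl group. C7 carries its own methylene end, C1, outside the ring. In the product the ring is gone and both formal charges with it.

Bookkeeping of the bonds: N5-C7 breaks, and that is the only bond that breaks; nothing new forms. C3-C7 rises to a double bond in the drawing of the product. C7 then stands in the middle of two double bonds in a row, toward C3 on one side and toward C1 on the other. N5 stays attached to the other ring carbon and ends as a neutral nitrogen with its hydrogen and its methyl group. One molecule in, one molecule out.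

With what other reactions can this one be grouped?

The class is defined by the bonds that break and change their bond order (N5-C7 breaks, and C3-C7 and C1-C7 change their bond order), by one reactant molecule and by the RGD1 data set, computed anew at B3LYP-D3(BJ)/def2-SVP; nothing else is shared by rule. The numbers of the class are counted over 33 of the reactions of this class from the RGD1 data set that we have computed anew, drawn by lot, each with a path of our own that joins its two ends.

Before leaning on such a group I want the convention fixed: energies are given in electronic energy at ωB97M-V/def2-TZVP//B3LYP-D3(BJ)/def2-SVP in the gas phase, unless something else is named, and a barrier is counted from the minimum at the reactant end of the path.

How close does the card come when it is tried on its own members? The test yields a mean absolute error of 2.7 kcal/mol for the card's own estimate of the barrier in electronic energy (the median of the other members), each member left out in turn. As a count, for 61% of the members the left-out estimate lies within two kcal/mol of the calculated barrier.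

Where does the group sit? The anchor is a median barrier of the class of 10.2 kcal/mol in electronic energy above the minimum at the reactant end of the path. Toward the upper end of the spread stands a 90th-percentile barrier of the class of 16.2 kcal/mol.

Now this reaction, treated as unknown: the class card's estimate of 10.2 kcal/mol for the barrier in electronic energy above the minimum at the reactant end of the path at ωB97M-V/def2-TZVP//B3LYP-D3(BJ)/def2-SVP in the gas phase, made without this reaction, came out exactly right.

What does the calculation on the molecule itself find? The ring opening has a 10.2 kcal/mol barrier in electronic energy above the minimum at the reactant end of the path at ωB97M-V/def2-TZVP//B3LYP-D3(BJ)/def2-SVP in the gas phase. Across the whole path it comes with a reaction energy of -30.0 kcal/mol in electronic energy between the minima at the two ends of the path at ωB97M-V/def2-TZVP//B3LYP-D3(BJ)/def2-SVP in the gas phase. On where the saddle point lies along the path, this is an early transition state.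

Last, the geometry, and only one bond to ask about. How long is N5-C7 where the group has its saddle points? The card has a median N5-C7 length of 1.83 Å at the transition states of the class, framed by a 10th-percentile N5-C7 length of 1.73 Å and a 90th-percentile N5-C7 length of 1.93 Å. For this reaction, the class card's estimate of 1.84 Å for N5-C7 at the transition state, made without this reaction, came out 0.08 Å too long. The optimised saddle point itself has N5-C7 at 1.76 Å at the transition state.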